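Six atoms make up the ring at the saddle point of `C[N:7]=[CH2:8].CN[C:3](=[NH:9])[NH:1]C>>C[N:7]([CH3:8])[NH:1]C.CN[C:3]#[N:9]`: C8, H9, N9, C3, N1 and N7. Which changes do the drawn structures call for around that ring? The C8-H9 bond forms and H9-N9 breaks, and in the same step N7-N1 forms and N1-C3 breaks. C8-N7 drops to a single bond. The C3-N9 double bond of `CN[C:3](=[NH:9])[NH:1]C` ends as the triple bond of the cyano group in `CN[C:3]#[N:9]`. C3 starts with three nitrogen neighbours and keeps two of them. The methylene end of `[CH2:8]=[N:7]C` becomes a methyl group on N7 in `C[NH:1][N:7](C)[CH3:8]`, where N7 is joined to N1.

Where does the geometry of this step come from? The saddle point and the minima on both sides were optimised at B3LYP-D3(BJ)/def2-SVP, and each further level here is a single point on those geometries. Two questions are open: how high is the barrier, and how much does its value differ from level to level?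

What follows is electronic energy at B3LYP-D3(BJ)/def2-SVP in the gas phase wherever nothing else is named, with each barrier counted from the separated molecules. For the saddle point the calculation has a barrier in electronic energy above the separated molecules at B3LYP-D3(BJ)/def2-SVP in the gas phase that comes to 81.1 kcal/mol. The two sides of the step stand apart by a reaction energy of 28.1 kcal/mol in electronic energy between the separate, relaxed molecules of the two sides at B3LYP-D3(BJ)/def2-SVP in the gas phase.

What remains once the dispersion term is left out? The single point at B3LYP/def2-SVP gives a barrier in electronic energy above the separated molecules at B3LYP/def2-SVP//B3LYP-D3(BJ)/def2-SVP in the gas phase that comes to 88.8 kcal/mol. Beside it stands a reaction energy of 27.8 kcal/mol in electronic energy between the separate, relaxed molecules of the two sides at B3LYP/def2-SVP//B3LYP-D3(BJ)/def2-SVP in the gas phase. At B3LYP-D3(BJ)/def2-SVP, in electronic energy, the D3(BJ) dispersion term lowers the barrier, counted from the separated molecules, by 7.7 kcal/mol.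

What does a second functional with its own basis set give? The next single point yields a barrier in electronic energy above the separated molecules at M06-2X/def2-TZVP//B3LYP-D3(BJ)/def2-SVP in the gas phase that comes to 88.8 kcal/mol. For the two sides of the step there is a reaction energy of 27.4 kcal/mol in electronic energy between the separate, relaxed molecules of the two sides at M06-2X/def2-TZVP//B3LYP-D3(BJ)/def2-SVP in the gas phase. Set against B3LYP-D3(BJ)/def2-SVP, M06-2X/def2-TZVP//B3LYP-D3(BJ)/def2-SVP raises the barrier, counted from the separated molecules, by 7.7 kcal/mol, both in electronic energy in the gas phase.

And the third functional, on the same basis set as the second? Its single point yields a barrier in electronic energy above the separated molecules at ωB97M-V/def2-TZVP//B3LYP-D3(BJ)/def2-SVP in the gas phase that comes to 88.3 kcal/mol. The two sides of the step are then separated by a reaction energy of 28.3 kcal/mol in electronic energy between the separate, relaxed molecules of the two sides at ωB97M-V/def2-TZVP//B3LYP-D3(BJ)/def2-SVP in the gas phase. Set against B3LYP-D3(BJ)/def2-SVP, ωB97M-V/def2-TZVP//B3LYP-D3(BJ)/def2-SVP raises the barrier, counted from the separated molecules, by 7.3 kcal/mol, both in electronic energy in the gas phase.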